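`COc1ccc([N+:7]([BH3-:9])=[CH2:5])cc1>>COc1ccc([N:7]([BH2:9])[CH3:5])cc1`

`COC[N+:7]([BH3-:9])=[CH2:5]>>COC[N:7]([BH2:9])[CH3:5]`

Read from left to right, both reactions drawn here are of one class: each is a hydride shift from boron to carbon in the Lewis adduct of a borane and an imine.

Both reactions share one core. N7 carries a formal positive charge and is double-bonded to C5, a methylene end. It is also singly bonded to B9, a boron with three hydrogens and a formal negative charge, and H9 is one of those hydrogens. In the 4-methoxyphenyl member and the methoxymethyl member alike, H9 passes from boron to carbon: H9-C5 forms and B9-H9 breaks. C5-N7 drops to a single bond in the same step.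

One group differs, and it is the third substituent on N7. It stands next to the reacting atoms: N7 is directly bonded to both C5 and B9, the two atoms between which H9 passes. In the 4-methoxyphenyl member this group is a benzene ring joined to N7 through one ring carbon, with a methoxy group on the ring carbon opposite. In the methoxymethyl member it is an open chain: N7 is joined to a methylene carbon, and that carbon carries a methoxy group.

Each product is neutral. Its N7 holds three single bonds: to the varied group, to B9, which now has two hydrogens, and to C5, now a methyl carbon.

At 1.0 kcal/mol or less a gap counts as too close to call; the zero of both barriers is the reactant at its lowest located minimum; the energies at both levels rest on the geometries optimised at B3LYP-D3(BJ)/def2-SVP; electronic energy and the gas phase apply to every barrier here.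

For the 4-methoxyphenyl member the barrier at B3LYP-D3(BJ)/def2-SVP is 28.0 kcal/mol, for the methoxymethyl member it is 30.1 kcal/mol, a gap of 2.1 kcal/mol with the 4-methoxyphenyl member as the lower.

The barriers at B3LYP-D3(BJ)/def2-TZVP are 28.2 kcal/mol for the 4-methoxyphenyl member and 29.5 kcal/mol for the methoxymethyl member: the 4-methoxyphenyl member has the lower barrier, by 1.3 kcal/mol.

With the change of level the 4-methoxyphenyl member's barrier moves by +0.2 kcal/mol and the methoxymethyl member's by -0.6 kcal/mol; taken as the methoxymethyl member's barrier less the 4-methoxyphenyl member's, the gap is +2.1 kcal/mol at B3LYP-D3(BJ)/def2-SVP and +1.3 kcal/mol at B3LYP-D3(BJ)/def2-TZVP, a move of 0.8 kcal/mol.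

Across 130 counted pairs of 95 reactions in this class, the same change of level moves a barrier by 0.3 kcal/mol in the median and a pair's gap by 0.3 kcal/mol, sizes without sign; eight of ten gaps move by 0.5 kcal/mol or less; the order that is called at B3LYP-D3(BJ)/def2-SVP, in 83 pairs, stands at B3LYP-D3(BJ)/def2-TZVP in 80, is turned round in none and is too close to call in 3; this pair is among those counted.

As for a further pair of this class, the gap at B3LYP-D3(BJ)/def2-TZVP is usually found within 0.5 kcal/mol of the gap at B3LYP-D3(BJ)/def2-SVP; the barriers themselves move no further in this class: 0.3 kcal/mol in the median against 0.3 kcal/mol; none of these numbers says how accurate either level is.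

The gap of this pair moves by 0.8 kcal/mol, which lies beyond the 0.5 kcal/mol that covers eight cases of ten; the 4-methoxyphenyl member has the lower barrier at B3LYP-D3(BJ)/def2-SVP and at B3LYP-D3(BJ)/def2-TZVP alike: the order holds.

How often such an estimate holds was counted on some computed cases of the class; for further cases it may hold less often.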